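The bonds to be made in `FC(F)[C:2]#[N+:5][S-:1].CC[C:7](C=O)=[CH2:3]>>CC[C@@:7]1(C=O)[S:1][N:5]=[C:2](C(F)F)[CH2:3]1` are C2-C3 and S1-C7. No bond is broken outright: C3-C7 drops to a single bond, and C2-N5, drawn triple on the left, stands double on the right. C2 carries the difluoromethyl group, N5 a formal plus charge and S1 a formal minus charge. C7 carries an ethyl group and a formyl group, and C3 is the methylene end of the alkene. The product holds a five-membered ring. The step drawn here, read from left to right, is a 1,3-dipolar cycloaddition of a nitrile sulfide to an alkene.

A saddle point lies between these two ends, and a sceptic asks what "the barrier" over it refers to before accepting any figure. Which kind of energy is counted? From which starting point? And how far apart do the answers lie?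

A figure needs a convention: unless something else is named, an energy here is an electronic energy at ωB97M-V/def2-TZVP on geometries from B3LYP-D3(BJ)/def2-SVP in the gas phase, and a barrier is counted from the separated molecules. On that convention the step has a 5.2 kcal/mol barrier in electronic energy above the separated molecules at ωB97M-V/def2-TZVP//B3LYP-D3(BJ)/def2-SVP in the gas phase.

Is the bare electronic energy all that the molecules carry? Zero-point energy is the vibrational energy that a molecule keeps even in its lowest vibrational state. The calculation then arrives at a 5.9 kcal/mol barrier in electronic energy with zero-point energy above the separated molecules at ωB97M-V/def2-TZVP//B3LYP-D3(BJ)/def2-SVP in the gas phase. What about enthalpy? Here the step shows a 5.7 kcal/mol barrier in enthalpy above the separated molecules at ωB97M-V/def2-TZVP//B3LYP-D3(BJ)/def2-SVP in the gas phase. Free energy is the next thing to ask for, and the saddle point then carries an 18.2 kcal/mol barrier in free energy (harmonic, 1 atm) above the separated molecules at ωB97M-V/def2-TZVP//B3LYP-D3(BJ)/def2-SVP in the gas phase.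

A free energy still leaves two choices open. The first concerns the low modes, and there the calculation reports a 19.1 kcal/mol barrier in free energy (low modes after Grimme, 1 atm) above the separated molecules at ωB97M-V/def2-TZVP//B3LYP-D3(BJ)/def2-SVP in the gas phase. The second concerns the standard state, and the figure to ask for is a 17.2 kcal/mol barrier in free energy (low modes after Grimme, 1 M) above the separated molecules at ωB97M-V/def2-TZVP//B3LYP-D3(BJ)/def2-SVP in the gas phase.

So far every count began at the separated molecules. The two partners also meet in a complex at the reactant end of the path, and that minimum is a starting point of its own. What does the climb look like from there? The path holds an 11.4 kcal/mol barrier in electronic energy above the complex of the two partners at ωB97M-V/def2-TZVP//B3LYP-D3(BJ)/def2-SVP in the gas phase. The free-energy counterpart is a 12.0 kcal/mol barrier in free energy (low modes after Grimme, 1 M) above the complex of the two partners at ωB97M-V/def2-TZVP//B3LYP-D3(BJ)/def2-SVP in the gas phase. How far apart do the two zeros lie? Counted from the complex of the two partners the barrier in electronic energy at B3LYP-D3(BJ)/def2-SVP in the gas phase is 8.8 kcal/mol higher than counted from the separated molecules. The depth of the complex is no sharp number here: in a double-zeta basis close partners borrow each other's basis functions, and that lowers both the complex and the transition state by a few kcal/mol against the separated molecules.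

Where does the step lead, once the saddle point is passed? The step has a reaction energy in electronic energy between the minima at the two ends of the path at ωB97M-V/def2-TZVP//B3LYP-D3(BJ)/def2-SVP in the gas phase that comes to -50.4 kcal/mol. The path shows a reaction energy in electronic energy between the minima at the two ends of the path at B3LYP-D3(BJ)/def2-SVP in the gas phase that comes to -39.4 kcal/mol.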